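In `CO/[CH:3]=[CH:1]/[CH:6]=[CH2:4].C[C:9](C1CC1)=[S:7]>>CO[C@@H:3]1[CH:1]=[CH:6][CH2:4][C@@:9](C)(C2CC2)[S:7]1`, two bonds have to be made, C4-C9 and C3-S7, while C9-S7 drops to a single bond. As drawn, from left to right, this step is a hetero-Diels-Alder reaction of a diene with a thiocarbonyl compound. The diene is an open chain of four carbons, with double bonds at C1-C3 and C4-C6 and a single bond at C6-C1. C3 carries a methoxy group and one hydrogen, and C4 is a methylene end. The thiocarbonyl compound has its carbon C9 double-bonded to the sulfur S7, and C9 also carries a methyl group and a cyclopropyl group. Within the diene, C1-C3 and C4-C6 each drop to a single bond, and C6-C1 rises to a double bond. The product has a new ring of six atoms that contains sulfur. In it, C3 bears the methoxy group, one hydrogen and S7, C4 is a ring methylene bonded to C9, and C9 bears S7, the methyl group and the cyclopropyl group. Gas phase, electronic energies, barriers from the separated molecules; the geometries come from B3LYP-D3(BJ)/def2-SVP. The barrier of this step: 7.1 kcal/mol at B3LYP-D3(BJ)/def2-SVP; 13.5 kcal/mol at ωB97M-V/def2-TZVP; the move, +6.4 kcal/mol. The moves of 148 steps computed alike in its class have the median +6.1 kcal/mol; between +3.9 kcal/mol and +7.2 kcal/mol fall eight of ten moves: this step lies inside that span. For a next step of this class computed alike, add the class's median to its barrier at B3LYP-D3(BJ)/def2-SVP and allow 2.2 kcal/mol either way for the barrier at ωB97M-V/def2-TZVP: eight of ten or more of the counted steps lay inside. With nothing added this step's barriers at B3LYP-D3(BJ)/def2-SVP and at ωB97M-V/def2-TZVP lie 6.4 kcal/mol apart; adding the median gives 13.2 kcal/mol and leaves 0.3 kcal/mol: within the allowance. This step is not among the 148 steps counted.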